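Student: When I read "the barrier" of this step, which number is that?

Tutor: Start with the drawing: `N#C[C:1]#[N+:3][CH-:6][C:7]1=[C:8]([CH3:5])CCC1>>N#C/[CH:1]=[N:3]/[CH:6]=[C:7]1/CCC[C:8]1=[CH2:5]`. C1 carries the cyano group and is bound to N3, the atom with the positive charge. C6 carries the negative charge and one hydrogen, and it is joined to C7. C7 and C8 are the two doubly bonded carbons of the ring, and C8 bears the methyl group C5, which holds H5. The ring as drawn has five members. Reading across the arrow, H5-C5 breaks and H5-C1 forms. In the same step C5-C8 rises to a double bond, C7-C6 rises to a double bond, C8-C7 drops to a single bond and C1-N3 drops from a triple to a double bond. The step drawn here, read from left to right, is a [1,6] shift of hydrogen from a methyl group, cis to the dipole on the far carbon of the vinyl group, to the nitrile carbon of a C-vinyl nitrile ylide, giving a 2-azatriene.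

Now to your question, which is really three questions. How high does the saddle point stand? What happens to that height when one kind of energy takes the place of another? And from which point does the count begin?

For the count ahead, the level is ωB97M-V/def2-TZVP//B3LYP-D3(BJ)/def2-SVP in the gas phase, the energies are given in electronic energy and a barrier is counted from the reactant at its lowest located minimum, unless something else is named. The calculation finds a barrier of 19.5 kcal/mol above the reactant at its lowest located minimum, in electronic energy at ωB97M-V/def2-TZVP//B3LYP-D3(BJ)/def2-SVP in the gas phase.

Let us go from one kind of energy to the next. Zero-point energy brings a barrier of 17.2 kcal/mol above the reactant at its lowest located minimum, in electronic energy with zero-point energy at ωB97M-V/def2-TZVP//B3LYP-D3(BJ)/def2-SVP in the gas phase. Enthalpy brings a barrier of 16.3 kcal/mol above the reactant at its lowest located minimum, in enthalpy at ωB97M-V/def2-TZVP//B3LYP-D3(BJ)/def2-SVP in the gas phase. Free energy comes next, with a barrier of 18.8 kcal/mol above the reactant at its lowest located minimum, in free energy (harmonic, 1 atm) at ωB97M-V/def2-TZVP//B3LYP-D3(BJ)/def2-SVP in the gas phase. The treatment of the low modes gives a barrier of 18.4 kcal/mol above the reactant at its lowest located minimum, in free energy (low modes after Grimme, 1 atm) at ωB97M-V/def2-TZVP//B3LYP-D3(BJ)/def2-SVP in the gas phase.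

A standard state names the reference to which a free energy is tied: a fixed pressure for a gas, a fixed concentration for a dissolved species. With the other standard state, the harmonic treatment gives a barrier of 18.8 kcal/mol above the reactant at its lowest located minimum, in free energy (harmonic, 1 M) at ωB97M-V/def2-TZVP//B3LYP-D3(BJ)/def2-SVP in the gas phase. The low-mode treatment there gives a barrier of 18.4 kcal/mol above the reactant at its lowest located minimum, in free energy (low modes after Grimme, 1 M) at ωB97M-V/def2-TZVP//B3LYP-D3(BJ)/def2-SVP in the gas phase.

That leaves the start of the count. Each value so far began from the reactant at its lowest located minimum. The minimum at the reactant end of the path is a starting point of its own, and from there the calculation has a barrier of 16.6 kcal/mol above the minimum at the reactant end of the path, in electronic energy at ωB97M-V/def2-TZVP//B3LYP-D3(BJ)/def2-SVP in the gas phase.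

Where does the step lead? The step shows a reaction energy that comes to -12.3 kcal/mol between the minima at the two ends of the path, in electronic energy at B3LYP-D3(BJ)/def2-SVP in the gas phase. It also shows a reaction energy that comes to -19.5 kcal/mol between the minima at the two ends of the path, in electronic energy at ωB97M-V/def2-TZVP//B3LYP-D3(BJ)/def2-SVP in the gas phase.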